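`[CoH:5]<-1(<-[C-]#[O+])(<-[CH2:1]=[CH:4]1Cc1ccc(OC)c(c1)-c1nn(cc1)Cc1ccccc1)(<-[C-]#[O+])<-[P:2](C)(C)C`

The benzene ring with its methoxy group, the pyrazole ring on that benzene ring and the benzyl group on a pyrazole nitrogen stay the same on both sides of the step, and a methylene link joins the benzene ring to C4 throughout. The step is `[CoH:5]<-1(<-[C-]#[O+])(<-[CH2:1]=[CH:4]1Cc1ccc(OC)c(c1)-c1nn(cc1)Cc1ccccc1)(<-[C-]#[O+])<-[P:2](C)(C)C>>[Co:5](<-[P:2](C)(C)C)(<-[C-]#[O+])([C@H:4](Cc1ccc(OC)c(-c2ccn(n2)Cc2ccccc2)c1)[CH3:1])<-[C-]#[O+]`. The step is an insertion of an alkene into a cobalt-hydrogen bond that gives the branched alkyl. At the start Co5 bears trimethylphosphine and two carbon monoxide ligands, together with H5 and the side-on alkene C1-C4. The source of both geometries and energies is OrbMol v2 (a neural network potential); OrbMol v2 approximates ωB97M-V/def2-TZVPD, and a small network trained at this level on like steps corrected both geometries and energies. C1-H5 forms, and Co5-H5 and Co5-C1 pass into an agostic contact. At the start the alkene is already lined up with the bond from Co5 to H5. On Co5, P2 starts beside H5, and at the end it still stands beside H5. At the end H5 and C1 are held by Co5 in an agostic contact that is not drawn. In the final form C4 is bonded to Co5, and C1 is a methyl carbon. All three points were computed as singlets. One arrangement of the ligands was computed, and no other reactive group of the molecule was examined.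

The forecaster was given the drawing, the kind of step, the method and a note on the starting form, but no number. The forecaster reasoned that insertion removed the side-on hold and left an electron-deficient alkyl, trading a strong metal-alkene bond and a metal-hydrogen bond for a carbon-hydrogen bond and a weaker metal-carbon bond to a secondary centre. It judged that the benzylic arm at C4 crowded the metal and weakened that new bond, while an agostic contact from the new methyl group won some energy back, and it expected a slightly uphill step. It reasoned that hydrogen migrated easily, its spherical orbital keeping overlap with both the metal and C1 throughout the shift. It expected the donating phosphine to enrich the hydride and the carbonyls to keep back-donation to the alkene modest, which pointed to a small barrier. With the energetics nearly balanced, it placed the saddle point roughly central but still hydride-like, with Co5-H5 only modestly stretched and C1-H5 well short of a full bond.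

Barriers count from the starting form, as gas-phase electronic energy. The computation gives a barrier that comes to 5.1 kcal/mol. The path began from a single initial conformer. For the barrier the forecast stood at 10.0 kcal/mol, 4.9 kcal/mol too high. Counted from the start, the final form is 3.2 kcal/mol lower, and the guess for end minus start, 4.0 kcal/mol, lay 7.2 kcal/mol too high. The same path carries an activation barrier of 8.3 kcal/mol for the way back. The electronic energies hold no zero-point energy, while a hydrogen moves in this step. C1-H5 is 1.61 Å at the top of the barrier and 1.16 Å in the final form; on C1-H5 at the saddle the forecaster said 1.60 Å, which is 0.01 Å too short. At the top of the barrier Co5-H5 is 1.50 Å; it is 1.48 Å in the starting form and 1.75 Å in the final form; for Co5-H5 in the transition structure the guess came to 1.55 Å, 0.05 Å too long. Co5-C1 moves from 2.19 Å in the starting form to 2.11 Å at the top of the barrier and to 2.20 Å in the final form. C4-C1 passes from 1.36 Å in the starting form to 1.40 Å at the top of the barrier and to 1.50 Å in the final form, and Co5-C4 goes from 2.07 Å at the top of the barrier to 1.95 Å in the final form. The angle Co5-H5-C1 is 86° at the top of the barrier, and the angle C4-Co5-H5 measures 87° at the top of the barrier. The drawing fixed which carbon ends on cobalt, and the calculation did not choose it.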